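Take the step as drawn: `COC[CH2:4][OH:3].COC[N:8]=[CH2:5]>>COC[CH:4]=[O:3].COC[NH:8][CH3:5]`. What sits on the reacting atoms? C4 carries the hydroxyl oxygen O3 with its hydrogen H3, the hydrogen H4 and a methoxymethyl group. N8 carries a methoxymethyl group as well, and it is double-bonded to C5, a methylene end. Now read across the arrow. O3-H3 and H4-C4 break, while H3-N8 and H4-C5 form. C4-O3 rises to a double bond and C5-N8 drops to a single bond. As drawn, from left to right, this step is an uncatalysed transfer of two hydrogens from an alcohol to an imine.

What has to be known about this step? How high is its barrier, and how far does that number depend on the level of theory? Before any number is trusted, the origin of the structures has to be clear. The saddle point and the minima on both sides were optimised at B3LYP-D3(BJ)/def2-SVP, and every other level here is a single point on those geometries. For the energies, the setting, unless another is named: electronic energy, B3LYP-D3(BJ)/def2-SVP, the gas phase, with a barrier measured from the separated molecules.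

The shifts come before the barriers. Which way does the number go at B3LYP-D3(BJ)/def2-TZVP, and by how much? From B3LYP-D3(BJ)/def2-SVP to B3LYP-D3(BJ)/def2-TZVP//B3LYP-D3(BJ)/def2-SVP the barrier, counted from the separated molecules, rises by 6.0 kcal/mol; both barriers are in electronic energy in the gas phase. The sceptic's next question concerns PBE0-D3(BJ)/def2-TZVP, with another functional on the same basis set. From B3LYP-D3(BJ)/def2-SVP to PBE0-D3(BJ)/def2-TZVP//B3LYP-D3(BJ)/def2-SVP the barrier, counted from the separated molecules, rises by 4.1 kcal/mol; both barriers are in electronic energy in the gas phase. And what of M06-2X/6-311+G(d,p), where functional and basis set both differ? From B3LYP-D3(BJ)/def2-SVP to M06-2X/6-311+G(d,p)//B3LYP-D3(BJ)/def2-SVP the barrier, counted from the separated molecules, rises by 11.3 kcal/mol; both barriers are in electronic energy in the gas phase.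

A shift alone leaves the height of the barrier open, so what are the barriers themselves? The calculation starts from a barrier of 17.6 kcal/mol above the separated molecules, in electronic energy at B3LYP-D3(BJ)/def2-SVP in the gas phase. Next comes a barrier of 23.6 kcal/mol above the separated molecules, in electronic energy at B3LYP-D3(BJ)/def2-TZVP//B3LYP-D3(BJ)/def2-SVP in the gas phase. The third entry is a barrier of 21.7 kcal/mol above the separated molecules, in electronic energy at PBE0-D3(BJ)/def2-TZVP//B3LYP-D3(BJ)/def2-SVP in the gas phase. The series closes with a barrier of 28.9 kcal/mol above the separated molecules, in electronic energy at M06-2X/6-311+G(d,p)//B3LYP-D3(BJ)/def2-SVP in the gas phase.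

One question remains: how do the two sides of the arrow stand against each other, once the hydrogens have moved? The calculation arrives at a reaction energy that comes to -7.7 kcal/mol between the separate, relaxed molecules of the two sides, in electronic energy at B3LYP-D3(BJ)/def2-SVP in the gas phase. Next comes a reaction energy that comes to -6.4 kcal/mol between the separate, relaxed molecules of the two sides, in electronic energy at B3LYP-D3(BJ)/def2-TZVP//B3LYP-D3(BJ)/def2-SVP in the gas phase. The third entry is a reaction energy that comes to -6.4 kcal/mol between the separate, relaxed molecules of the two sides, in electronic energy at PBE0-D3(BJ)/def2-TZVP//B3LYP-D3(BJ)/def2-SVP in the gas phase. The series closes with a reaction energy that comes to -4.7 kcal/mol between the separate, relaxed molecules of the two sides, in electronic energy at M06-2X/6-311+G(d,p)//B3LYP-D3(BJ)/def2-SVP in the gas phase.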